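To find the bonds that have to be made and broken, you start from the reaction as drawn: `COC(=O)C[C:4]#[N+:7][S-:8].c1csc([C:1]#[CH:3])c1>>COC(=O)C[c:4]1[n:7][s:8][cH:3][c:1]1-c1cccs1`. The step drawn here, read from left to right, is a 1,3-dipolar cycloaddition of a nitrile sulfide to an alkyne.

Which bonds have to be made? Two: C4-C1 and S8-C3. And which have to be broken? Compare the two sides and you find no pair of atoms that comes apart outright. What you find are two triple bonds, C4-N7 and C1-C3, each drawn triple on the left and standing as a ring bond on the right.

Now take the molecules one at a time. One is `COC(=O)C[C:4]#[N+:7][S-:8]`, a methyl ester. Its carbonyl carbon is joined to a methylene group, and that methylene group carries C4. C4 is triple-bonded to N7, and N7 is bonded to S8. The drawing puts a positive formal charge on N7 and a negative formal charge on S8. The other molecule is `[CH:3]#[C:1]c1cccs1`, a terminal alkyne. What sits at its two reacting carbons? C1 bears a thiophene ring, attached through the ring carbon next to the ring sulfur; C3 bears a hydrogen atom.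

How do the ends pair up? C4, the carbon with the methylene group, meets C1, the carbon with the thiophene ring. S8 meets C3, the carbon with the hydrogen atom.

The product, `COC(=O)C[c:4]1[n:7][s:8][cH:3][c:1]1-c1cccs1`, is drawn neutral at N7 and S8. New in it is a ring of five atoms, an isothiazole, closed by C4-C1 and S8-C3.

Counted from the separated molecules: electronic energies, gas phase, geometries from B3LYP-D3(BJ)/def2-SVP throughout. Between B3LYP-D3(BJ)/def2-SVP and ωB97M-V/def2-TZVP this step's barrier moves by +4.8 kcal/mol: from 3.5 kcal/mol to 8.3 kcal/mol. For that change the class's median is +3.9 kcal/mol over 298 steps computed alike; eight of ten lie between +3.2 kcal/mol and +5.3 kcal/mol; this step lies inside that span. What to allow for on a next step of this class computed alike: 1.4 kcal/mol around the barrier at B3LYP-D3(BJ)/def2-SVP with the class's median added, as in eight of ten or more of these steps. For this step too the sum came within the allowance: 7.4 kcal/mol, 0.9 kcal/mol from its barrier at ωB97M-V/def2-TZVP.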